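`COC(=O)[CH:3]=[N+:5]=[N-:4].Fc1c(F)c(F)c(C[C:2]#[CH:9])c(F)c1F`

The ester group sits directly on the diazo carbon C3 of `COC(=O)[CH:3]=[N+:5]=[N-:4]`, beside one hydrogen, and N4 is the terminal nitrogen of the chain through N5. The alkyne `Fc1c(F)c(F)c(C[C:2]#[CH:9])c(F)c1F` has two unlike ends: C9 carries hydrogen, while C2 carries a methylene group joined to a pentafluorophenyl ring.

Two orientations are open to this pair. In the path named substituted carbon at carbon, drawn as `COC(=O)[CH:3]=[N+:5]=[N-:4].Fc1c(F)c(F)c(C[C:2]#[CH:9])c(F)c1F>>COC(=O)[C@@H:3]1[N:5]=[N:4][CH:9]=[C:2]1Cc1c(F)c(F)c(F)c(F)c1F`, C3-C2 and N4-C9 form, and the product is `COC(=O)[C@@H]1N=NC=C1Cc1c(F)c(F)c(F)c(F)c1F`. In the path named substituted carbon at nitrogen, drawn as `COC(=O)[CH:3]=[N+:5]=[N-:4].Fc1c(F)c(F)c(C[C:2]#[CH:9])c(F)c1F>>COC(=O)[C@H:3]1[N:5]=[N:4][C:2](Cc2c(F)c(F)c(F)c(F)c2F)=[CH:9]1`, C3-C9 and N4-C2 form, and the product is `COC(=O)[C@@H:3]1[CH:9]=[C:2](Cc2c(F)c(F)c(F)c(F)c2F)[N:4]=[N:5]1`. Each product is a ring of five atoms, with C3, N5 and N4 from the diazo compound and C2 and C9 from the alkyne. In both, C3-N5 drops to a single bond and C2-C9 drops from a triple to a double bond.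

The forecaster reasoned that C3 would stay the nucleophilic end of the dipole despite the ester group, and that N4 would be the electrophilic end. It reasoned that the exposed terminal C9 would be the end that a nucleophilic carbon prefers to reach. The two substituents would become neighbours in the forming ring if C3 bonded to C2, and the electronic match would be the poorer one. With C3 on C9, the substituents should end up across the ring from each other. The forecaster expected that the substituted carbon at nitrogen path would have the lower barrier, and that the margin would be clear.

Unless something else is named, an energy here is an electronic energy at ωB97M-V/def2-TZVP on geometries from B3LYP-D3(BJ)/def2-SVP in the gas phase and a barrier is counted from the separated molecules. On the question of direction, the blind forecast that the substituted carbon at nitrogen path would have the lower barrier holds: the barrier in electronic energy above the separated molecules at ωB97M-V/def2-TZVP//B3LYP-D3(BJ)/def2-SVP in the gas phase on the substituted carbon at carbon path, 18.8 kcal/mol, is higher than that on the substituted carbon at nitrogen path, 17.6 kcal/mol. The blind forecast of 2.5 kcal/mol for the gap by which the substituted carbon at nitrogen path would lie below the other, both barriers taken in electronic energy above the separated molecules at ωB97M-V/def2-TZVP//B3LYP-D3(BJ)/def2-SVP in the gas phase, came out 1.3 kcal/mol too large, which counts as a hit.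

The two saddle points can now be examined in turn. In both transition states the reacting atoms form a ring of five atoms, and the carbonyl group on C3 is s-trans. The optimised structure with C3 facing C2 has C3-C2 at 2.31 Å and N4-C9 at 2.15 Å at the transition state of the substituted carbon at carbon path. Its counterpart with C3 facing C9 has C3-C9 at 2.19 Å and N4-C2 at 2.27 Å at the transition state of the substituted carbon at nitrogen path.

The substituted carbon at nitrogen path is favoured over the substituted carbon at carbon path, of the paths computed, and the barrier in electronic energy above the separated molecules at ωB97M-V/def2-TZVP//B3LYP-D3(BJ)/def2-SVP in the gas phase of the substituted carbon at carbon path lies 1.2 kcal/mol above that of the substituted carbon at nitrogen path.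

What, then, sets the two transition states apart? Bond orders are Wiberg bond orders in the IAO basis, at B3LYP-D3(BJ)/def2-SVP. The position of each saddle point along its path comes next, and the transition state is early in both paths. For the forming bonds, the mean share of their change in bond order that the two forming bonds have made at the transition state of the substituted carbon at nitrogen path, 29%, and that at the transition state of the substituted carbon at carbon path, 30%, are about the same. How evenly the two bonds share that change is a separate question, and here the synchronicity at the transition state of the substituted carbon at nitrogen path, 0.89, is smaller than that at the transition state of the substituted carbon at carbon path, 0.99. At the transition state of the substituted carbon at carbon path, C3-C2 and N4-C9 are about equally far along.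

The products can be set side by side as well: the reaction energy in electronic energy between the separate, relaxed molecules of the two sides at ωB97M-V/def2-TZVP//B3LYP-D3(BJ)/def2-SVP in the gas phase on the substituted carbon at nitrogen path, -49.5 kcal/mol, and that on the substituted carbon at carbon path, -50.5 kcal/mol, are about the same. Beside these stands one further pair of barriers, and the barrier in electronic energy above the separated molecules at B3LYP-D3(BJ)/def2-SVP in the gas phase on the substituted carbon at nitrogen path, 11.9 kcal/mol, and that on the substituted carbon at carbon path, 12.1 kcal/mol, are about the same.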